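Which bonds change in the step `C[CH:4](C)[C@@:5](C)(O)[C:7](N)=O>>C[C:4](C)=[C:5](C)O.N[CH:7]=O`, between which atoms, and what does the calculation give for its barrier and for the correction to that barrier? At the saddle point the reacting atoms form a ring of four atoms: C4, H4, C7 and C5. What changes in this step is this: a carbon-hydrogen bond forms, a carbon-carbon bond breaks, a carbon-hydrogen bond breaks and a carbon-carbon single bond becomes a double bond; the class of this step holds steps that start from one molecule, taken from two public data sets and computed anew, that share one pattern of such changes with it. Of a structure only the changing bonds, and which of them have an atom in common, decide on membership; 10 non-hydrogen atoms is the largest member's size. The reactant `C[CH:4](C)[C@@:5](C)(O)[C:7](N)=O` is a primary amide and, at C5, a tertiary alcohol, with C5 as its one stereocentre. C5 bears a methyl group, a hydroxyl group, C4 and the amide carbon C7. C4 is the central carbon of an isopropyl group: it bears two methyl groups, H4 and the bond to C5. C7 bears the amino group and a doubly bonded oxygen. In this step the C4-H4 bond breaks, the C5-C7 bond breaks, the new bond C7-H4 forms, and C5-C4 rises to a double bond. Two molecules result. The enol `C[C:4](C)=[C:5](C)O` has C4, now bearing two methyl groups, double-bonded to C5, now bearing a methyl group and the hydroxyl group. In formamide, `N[CH:7]=O`, C7 now bears the former H4.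
Both barriers count from the minimum at the reactant end of the path, at B3LYP-D3(BJ)/def2-SVP in the gas phase, with geometries and harmonic frequencies of that level; in this class one molecule passes through the saddle point. At absolute zero the vibrations still hold energy, the zero-point energy; its change up to the saddle point corrects the electronic barrier. This step has an electronic barrier of 89.4 kcal/mol; with zero-point energy it stands at 85.7 kcal/mol: a correction of -3.7 kcal/mol. 270 steps of the class are counted: their median correction is -3.7 kcal/mol, and four of five run from -5.7 kcal/mol to -2.9 kcal/mol; this step's correction lies inside that range. An estimate for a further step of the class: its electronic barrier with 3.7 kcal/mol taken off, give or take 2.0 kcal/mol; at least four counted steps in five bear that out. Here: 85.7 kcal/mol with the median correction, 85.7 kcal/mol by the calculation: 0.0 kcal/mol apart, inside the margin.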